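`C[N:7]([C:5](C(F)F)=[O:9])[SiH:1](C)C`

Start with what the drawing tells you. N7 carries a methyl group, a dimethylsilyl group through Si1, and the carbonyl carbon C5. C5 in turn bears the difluoromethyl group and its double bond to O9. Where does the silicon end up? Read the step as drawn: `C[N:7]([C:5](C(F)F)=[O:9])[SiH:1](C)C>>C/[N:7]=[C:5](\C(F)F)[O:9][SiH:1](C)C`. On the right, Si1 stands on O9. So Si1-O9 forms and Si1-N7 breaks, N7-C5 rises to a double bond and C5-O9 drops to a single bond. As drawn, from left to right, this step is a 1,3-shift of a silyl group from nitrogen to oxygen.

Where do the geometries come from? The saddle point and the minima on both sides were optimised at B3LYP-D3(BJ)/def2-SVP, and every other level you meet today is a single point on those geometries. So you have two questions to carry along. How high is the barrier of this step at each level? And how far does each number lie from the one at the geometry's own level?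

For everything that comes now, the level is B3LYP-D3(BJ)/def2-SVP in the gas phase and the energies are given in electronic energy, unless something else is named; a barrier is counted from the reactant at its lowest located minimum. Begin with the geometry's own level: the step has a barrier of 18.4 kcal/mol in electronic energy above the reactant at its lowest located minimum at B3LYP-D3(BJ)/def2-SVP in the gas phase. What do the single points give? The calculation yields a barrier of 20.7 kcal/mol in electronic energy above the reactant at its lowest located minimum at M06-2X/6-311+G(d,p)//B3LYP-D3(BJ)/def2-SVP in the gas phase. With the other basis set of that pair, you get a barrier of 18.6 kcal/mol in electronic energy above the reactant at its lowest located minimum at M06-2X/def2-TZVP//B3LYP-D3(BJ)/def2-SVP in the gas phase. The next single point brings a barrier of 16.1 kcal/mol in electronic energy above the reactant at its lowest located minimum at PBE0-D3(BJ)/def2-TZVP//B3LYP-D3(BJ)/def2-SVP in the gas phase. The remaining one brings a barrier of 17.6 kcal/mol in electronic energy above the reactant at its lowest located minimum at ωB97X-D/def2-TZVP//B3LYP-D3(BJ)/def2-SVP in the gas phase.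

Now the reaction energies, in the same order. For the geometry's own level, the step carries a 4.5 kcal/mol reaction energy in electronic energy between the separate, relaxed molecules of the two sides at B3LYP-D3(BJ)/def2-SVP in the gas phase. The first single point gives a 4.6 kcal/mol reaction energy in electronic energy between the separate, relaxed molecules of the two sides at M06-2X/6-311+G(d,p)//B3LYP-D3(BJ)/def2-SVP in the gas phase. Beside it you find a 2.4 kcal/mol reaction energy in electronic energy between the separate, relaxed molecules of the two sides at M06-2X/def2-TZVP//B3LYP-D3(BJ)/def2-SVP in the gas phase. Then comes a 3.7 kcal/mol reaction energy in electronic energy between the separate, relaxed molecules of the two sides at PBE0-D3(BJ)/def2-TZVP//B3LYP-D3(BJ)/def2-SVP in the gas phase. The list closes with a 3.7 kcal/mol reaction energy in electronic energy between the separate, relaxed molecules of the two sides at ωB97X-D/def2-TZVP//B3LYP-D3(BJ)/def2-SVP in the gas phase.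

So back to your second question, and you take the barriers once more, single point by single point. For the first, in electronic energy in the gas phase, the change from B3LYP-D3(BJ)/def2-SVP to M06-2X/6-311+G(d,p)//B3LYP-D3(BJ)/def2-SVP raises the barrier, counted from the reactant at its lowest located minimum, by 2.3 kcal/mol. For the second, in electronic energy in the gas phase, the change from B3LYP-D3(BJ)/def2-SVP to M06-2X/def2-TZVP//B3LYP-D3(BJ)/def2-SVP moves the barrier, counted from the reactant at its lowest located minimum, by 0.2 kcal/mol, which counts as about the same. For the third, in electronic energy in the gas phase, the change from B3LYP-D3(BJ)/def2-SVP to PBE0-D3(BJ)/def2-TZVP//B3LYP-D3(BJ)/def2-SVP lowers the barrier, counted from the reactant at its lowest located minimum, by 2.4 kcal/mol. And for the fourth, in electronic energy in the gas phase, the change from B3LYP-D3(BJ)/def2-SVP to ωB97X-D/def2-TZVP//B3LYP-D3(BJ)/def2-SVP moves the barrier, counted from the reactant at its lowest located minimum, by 0.8 kcal/mol, which counts as about the same.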